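Which bonds must be made and broken in `C[C:11]1=[CH:9][CH:2]=[C:8](C2CC2)[CH2:5][CH2:7]1.[CH:4]#[CH:10]>>C[c:11]1[cH:9][cH:2][c:8](C2CC2)[cH:5][cH:7]1.[CH2:4]=[CH2:10]`, and how high is the barrier of this step?

As drawn, from left to right, this step is a transfer of two hydrogens from a cyclohexadiene to an alkyne, drawn as one step.

The bonds to make are H5-C4 and H7-C10; the bonds to break are H5-C5 and C7-H7. The cyclohexadiene is a six-membered carbon ring. Its two double bonds are C11-C9 and C2-C8, joined through the single bond C9-C2. C5 and C7 are the ring's two methylene carbons, linked by the single bond C5-C7, and each carries two hydrogens, among them H5 on C5 and H7 on C7. C5 is also bonded to C8, which bears a cyclopropyl group, and C7 is also bonded to C11, which bears a methyl group. The alkyne is acetylene, with the triple bond C4-C10 and one hydrogen on each carbon.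

New in the product from the ring is a benzene ring, in which C5 and C7 each bear one hydrogen. C5-C7, C5-C8, C7-C11 and C9-C2 gain double-bond character, and the double bonds C11-C9 and C2-C8 become bonds of that benzene ring. New in the product from the alkyne is ethylene, with C4-C10 as a double bond, the former H5 on C4 and the former H7 on C10, and two hydrogens on each carbon.

B3LYP-D3(BJ)/def2-SVP for energies, geometries and harmonic frequencies alike, ideal gases at 298.15 K and 1 atm each; in this class two molecules meet at the saddle point, and barriers count from the separated molecules. A free energy of activation holds more than the electronic barrier: the changes in zero-point energy and thermal enthalpy, and the entropy change times minus the temperature. This step has an electronic barrier of 22.4 kcal/mol; in free energy it stands at 29.7 kcal/mol: a correction of +7.3 kcal/mol. Two molecules become one unit at the saddle point, so free motion turns into vibration: the entropy term alone comes to +10.8 kcal/mol. In the 46 steps counted for this class the median correction is +7.6 kcal/mol, four in five from +7.1 kcal/mol to +9.1 kcal/mol; this step's correction lies inside that range. With only the electronic barrier of a further step in hand: add 7.6 kcal/mol, keep 1.5 kcal/mol as margin; at least four of five counted steps lay inside. On this step the rule predicts 30.0 kcal/mol, the calculation finds 29.7 kcal/mol, 0.3 kcal/mol away, inside the margin. This step's electronic barrier is better taken from ωB97M-V/def2-TZVP, which on the same geometries gives 33.1 kcal/mol.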